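Which bonds do we have to make and break on this board? Let us write the step down as drawn: `F[C:2]1=[CH:6][CH:8]=[CH:7][CH2:9][S:3]1>>F[C:2](/[CH:6]=[CH:8]\[CH:7]=[CH2:9])=[S:3]`. One bond breaks, S3-C9, and no new pair of atoms becomes bonded. The rest is a reshuffling of double bonds around the six atoms of the ring: S3, C2, C6, C8, C7 and C9. Reading from left to right, S3-C2 rises to a double bond at C2, the carbon that bears the fluorine. C9-C7 rises to a double bond, with C9 as the methylene end of the chain. C8-C6 rises to a double bond. C7-C8 drops to a single bond, and C6-C2 drops to a single bond. As drawn, from left to right, this step is a six-electron ring opening of a 2H-thiopyran, in which the bond from sulfur to the saturated ring carbon breaks, to an open-chain thiocarbonyl compound with a cis middle double bond.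

We want to look at one saddle point through several levels. It and the minima on both sides were optimised at B3LYP-D3(BJ)/def2-SVP in the gas phase; the other two levels on our board are single points on those structures. Our questions are plain. How high does the saddle point stand above the ring at the geometry's own level? What do the two other levels give for it? How do the ring and the open chain stand relative to each other? And how far from the geometry's own level does each of the other barriers lie?

What follows is electronic energy at B3LYP-D3(BJ)/def2-SVP in the gas phase, with each barrier counted from the reactant at its lowest located minimum, wherever nothing else is named. We begin with the geometry's own level, and for this step we have a barrier that comes to 20.8 kcal/mol above the reactant at its lowest located minimum, in electronic energy at B3LYP-D3(BJ)/def2-SVP in the gas phase. Next on the board comes a barrier that comes to 20.9 kcal/mol above the reactant at its lowest located minimum, in electronic energy at B3LYP/def2-SVP//B3LYP-D3(BJ)/def2-SVP in the gas phase. Then we write up the last name, and the saddle point carries a barrier that comes to 26.3 kcal/mol above the reactant at its lowest located minimum, in electronic energy at M06-2X/6-311+G(d,p)//B3LYP-D3(BJ)/def2-SVP in the gas phase.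

The two ends of the path come next. Our opening entry for them is a reaction energy that comes to 4.7 kcal/mol between the reactant and the product, each at its lowest located minimum, in electronic energy at B3LYP-D3(BJ)/def2-SVP in the gas phase. Beside it we write a reaction energy that comes to 2.5 kcal/mol between the reactant and the product, each at its lowest located minimum, in electronic energy at B3LYP/def2-SVP//B3LYP-D3(BJ)/def2-SVP in the gas phase. The last entry on that line is a reaction energy that comes to 8.8 kcal/mol between the reactant and the product, each at its lowest located minimum, in electronic energy at M06-2X/6-311+G(d,p)//B3LYP-D3(BJ)/def2-SVP in the gas phase.

Now we set each barrier against the geometry's own level, taking the levels in the same order as before. From B3LYP-D3(BJ)/def2-SVP to B3LYP/def2-SVP//B3LYP-D3(BJ)/def2-SVP the barrier, counted from the reactant at its lowest located minimum, moves by 0.1 kcal/mol: the two values count as about the same; both barriers are in electronic energy in the gas phase. That leaves one name on the board. From B3LYP-D3(BJ)/def2-SVP to M06-2X/6-311+G(d,p)//B3LYP-D3(BJ)/def2-SVP the barrier, counted from the reactant at its lowest located minimum, rises by 5.5 kcal/mol; both barriers are in electronic energy in the gas phase.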